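The bonds that have to be made in `COC(=O)[c:10]1[n:7][cH:11][cH:9][n:6][n:1]1.CC[C:4](C)=[CH2:3]>>CC[C@:4]1(C)[C@H:9]2[CH:11]=[N:7][C@:10](C(=O)OC)([N:1]=[N:6]2)[CH2:3]1` are C10-C3 and C9-C4, and none has to be broken outright. Seven other bonds change order. One partner, `COC(=O)[c:10]1[n:7][cH:11][cH:9][n:6][n:1]1`, is a six-membered ring of three carbons and three nitrogens. N1 and N6 are neighbours in it, and N7 stands alone between C10 and C11. The ring carries one substituent, the methyl ester group on C10, while C9 and C11 each bear a hydrogen. C10 and C9 stand opposite each other across the ring, joined on one side through N1 and N6 and on the other through N7 and C11. The other partner, `[CH2:3]=[C:4](C)CC`, is an alkene: C3 is its methylene end, and C4 bears a methyl and an ethyl group.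

Reading the new bonds off the labels, the methylene end C3 goes to the ester-bearing C10, and the substituted end C4 goes to the hydrogen-bearing C9. Each of these two ring carbons takes on a fourth neighbour, and the ring cannot keep its bonding. C10-N1 and C10-N7 drop to single bonds, as do N6-C9 and C11-C9. Between them, N1-N6 and N7-C11 rise to double bonds, and C3-C4 drops to a single bond. What results is `CC[C@@:4]1(C)[CH2:3][C@:10]2(C(=O)OC)[N:7]=[CH:11][C@H:9]1[N:6]=[N:1]2`, a bicycle with C9 and C10 as bridgeheads and three bridges of two atoms each: N1 and N6, N7 and C11, C3 and C4. Every atom of both partners stands in it, so nothing leaves.

No structure was relaxed in a solvent: each number there rests on single points at the gas-phase geometries and is set against the gas phase; energies are electronic, at B3LYP-D3(BJ)/def2-SVP, the barrier counted from the complex of the two partners; 0.5 kcal/mol or less counts as about the same. For this step the calculation finds a barrier of 22.3 kcal/mol in the gas phase. The step is the same one throughout: the ring carbon C10 meets the methylene carbon C3, and C9 meets C4. With the conductor-like model, acetonitrile lowers the barrier by 1.7 kcal/mol; toluene lowers it by 0.8 kcal/mol. With SMD, acetonitrile lowers the barrier by 0.8 kcal/mol; toluene raises it by 0.5 kcal/mol: the second counts as about the same as in the gas phase. In the product as drawn, N1 and N6 stay bonded to each other as a bridge between C10 and C9. Between the conductor-like model and SMD the barrier differs most for toluene: by 1.3 kcal/mol, SMD's being the higher. C10 bears the ester group in both drawn structures. The charges are IAO charges. The labelled atoms are the ring atoms C10, N1, N6, C9, C11 and N7 and the alkene carbons C3 and C4; at them C10-C3 and C9-C4 form, N1-N6 and N7-C11 rise to double bonds, and C10-N1, C10-N7, N6-C9, C11-C9 and C3-C4 drop to single bonds. At the transition state the labelled atoms bear about as much charge, signs aside, as at the reactant end of the path. Of every 100 steps computed alike whose labelled atoms bear about as much charge, signs aside, at the transition state, acetonitrile in the conductor-like model lowers the barrier in 48, leaves it about the same in 35 and raises it in 17: this step is one of the 48 with the lower barrier; in SMD acetonitrile lowers this step's barrier.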